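`CO[c:1]1[cH:8][cH:4]oc(=O)[cH:2]1.C[C:9]#[C:6]C(F)(F)F>>CO[C:1]1=[CH:8][C@H:4]2OC(=O)[C@@H:2]1[C:6](C(F)(F)F)=[C:9]2C`

`CO[c:1]1[cH:8][cH:4]oc(=O)[cH:2]1.CO[C:6]#[C:9]C>>CO[C:1]1=[CH:8][C@H:4]2OC(=O)[C@@H:2]1[C:6](OC)=[C:9]2C`

Taken from left to right as drawn, each of the two reactions is a Diels-Alder reaction of a 2-pyrone with an alkyne.

The trifluoromethyl member and the methoxy member have the same ring molecule on the left-hand side, a six-membered ring with a ring oxygen and a carbonyl group. In it a methoxy group stands on C1, the ring carbons C8 and C4 run from C1 to the ring oxygen, and C2 joins C1 to the carbonyl carbon. Beside this ring molecule stands an alkyne, with C6 and C9 as its triple-bonded carbons and a methyl group on C9. The right-hand side of each member holds one bicyclic molecule with a new six-membered carbon ring. Two bonds form, C2-C6 and C4-C9, and no bond breaks. C1-C8 rises to a double bond, C2-C1 and C8-C4 drop to single bonds, and C6-C9, a triple bond on the left-hand side, is a double bond on the right-hand side. The one group that changes is the substituent on C6: a trifluoromethyl group, bonded through its carbon, in the trifluoromethyl member, and a methoxy group, bonded through its oxygen, in the methoxy member. On the left-hand side this group stands directly on an atom whose bonds change, the alkyne carbon C6. On the right-hand side it stands on that same atom, a ring carbon double-bonded to C9 and singly bonded to C2 through the new bond C2-C6.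

Either member's reaction energy is a difference between the separate, relaxed molecules of the two sides: right-hand side less left-hand side; what is compared throughout is the electronic reaction energy in the gas phase; a difference of 1.0 kcal/mol or less is too close to call; above that, the lower reaction energy is the more negative or less positive one; the structures of reactants and products were optimised once, at B3LYP-D3(BJ)/def2-SVP, and both levels use them.

Taken at M06-2X/def2-TZVP, the reaction energy is -33.7 kcal/mol in the trifluoromethyl member's case and -36.2 kcal/mol in the methoxy member's: the methoxy member is lower in reaction energy by 2.5 kcal/mol.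

The trifluoromethyl member's reaction energy at ωB97M-V/def2-TZVP amounts to -39.1 kcal/mol, the methoxy member's to -42.5 kcal/mol: the methoxy member is lower in reaction energy by 3.4 kcal/mol.

Subtracting the trifluoromethyl member's reaction energy from the methoxy member's gives the energy of a formal exchange: the methoxy member's reaction forwards, the trifluoromethyl member's backwards.

From M06-2X/def2-TZVP to ωB97M-V/def2-TZVP, -5.4 kcal/mol is the shift of the trifluoromethyl member's reaction energy and -6.3 kcal/mol that of the methoxy member's; the difference reads -2.5 kcal/mol at M06-2X/def2-TZVP and -3.4 kcal/mol at ωB97M-V/def2-TZVP and so changes by 0.9 kcal/mol.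

In this class, where 550 pairs of 320 reactions are counted, a pair's difference changes by a median of 0.5 kcal/mol, against 4.8 kcal/mol for a reaction energy alone, both as sizes; in eight pairs out of ten the change is 0.8 kcal/mol or less; a lower member can be named at M06-2X/def2-TZVP in 435 pairs: at ωB97M-V/def2-TZVP the same member is lower in 402, the other in none, and the call is too close in 33; this pair is one of the pairs counted for the class.

If a further pair from the class is to be judged, no correction is applied: the difference at M06-2X/def2-TZVP is taken over at ωB97M-V/def2-TZVP, and eight times out of ten that misses by 0.8 kcal/mol or less; the lower member stays the lower in 402 of 435 pairs that can be ranked; one reaction energy alone shifts by 4.8 kcal/mol in the median, at least double the 0.5 kcal/mol of a difference; the 0.8 kcal/mol reflects how the differences scatter, not how accurate either level is.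

The rule, applied to this pair, misses by 0.9 kcal/mol, outside the 0.8 kcal/mol allowed; at M06-2X/def2-TZVP as at ωB97M-V/def2-TZVP, the lower reaction energy belongs to the methoxy member.

How often such an estimate holds was counted on some computed cases of the class; for further cases it may hold less often.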